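The reaction is drawn as `N#CC[N:7]=[N+:6]=[N-:3].CC/[CH:2]=[CH:1]/C=O>>CC[C@@H:2]1[N:3]=[N:6][N:7](CC#N)[C@H:1]1C=O`. On the azide, the terminal nitrogen N7 carries a cyanomethyl group, a methylene joined to a cyano group, while N3 at the other end of the three-nitrogen chain carries no substituent. The central nitrogen N6 stands between them, with a positive formal charge, and N3 bears a negative one. On the alkene, C1 carries a formyl group, its carbonyl carbon bonded directly to C1, and C2 carries an ethyl group. Each alkene carbon also bears one hydrogen, and the formyl and ethyl groups stand trans across the double bond. In this step N7-C1 forms and N3-C2 forms: the substituted end of the azide joins the carbon bearing the formyl group, and its unsubstituted end joins the carbon bearing the ethyl group. No bond breaks outright. C1-C2 drops to a single bond, and N7-N6 drops to a single bond. The product holds a new ring of five atoms, made up of C1, C2, N3, N6 and N7; it carries no formal charges, and C1 and C2 are now stereocentres.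

For this reaction's class there is a card (the numbers of one class's reactions, counted together), made from 48 reactions that we computed ourselves; as drawn, each is a 1,3-dipolar cycloaddition of an azide to an alkene; all of them pair an azide with an (E)-1,2-disubstituted alkene. The level is ωB97M-V/def2-TZVP//B3LYP-D3(BJ)/def2-SVP in the gas phase, the energies are electronic, and a barrier counts from the separated molecules. Eight of ten barriers of the card lie between 12.6 kcal/mol and 20.8 kcal/mol; the median is 16.8 kcal/mol. For a member left out, the estimate by the others' median lies 2.6 kcal/mol from its calculated barrier on the mean; it comes within two kcal/mol for 46% of the members. This reaction's own estimate, made without it, is 16.8 kcal/mol. Computed for this reaction itself, the barrier is 18.3 kcal/mol. Held against the range that eight in ten of the card's barriers fill, this barrier lies inside it. The estimate is 1.5 kcal/mol too low; this miss is smaller than the card's mean error, 2.6 kcal/mol. At the saddle point, for N7-C1 the card's middle eight tenths run from 2.03 Å to 2.16 Å, the card's estimate is 2.08 Å, the calculated length 2.15 Å; for N3-C2 the card's middle eight tenths run from 2.05 Å to 2.26 Å, the card's estimate is 2.15 Å, the calculated length 2.05 Å. Of the two forming bonds the estimate makes N3-C2 the longer; in the calculation it is N7-C1: the wrong way round.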